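If all I have is this drawing, what can I read off the step on each side of the arrow?

Start with the groups at the reacting atoms in `C[C:4](=[CH2:9])[C:6](C)=[CH2:5].CC[C:3](C)=[S:8]>>CC[C@:3]1(C)[CH2:9][C:4](C)=[C:6](C)[CH2:5][S:8]1`: a methyl group stands on C4 and another on C6, the two inner carbons of the diene, while C9 and C5 are its methylene ends, and C3 carries a methyl group and an ethyl group.

As drawn, from left to right, this step is a hetero-Diels-Alder reaction of a diene with a thiocarbonyl compound.

Two molecules stand on the left. The diene `[CH2:9]=[C:4](C)[C:6](=[CH2:5])C` is a chain of four carbons, C9, C4, C6 and C5, with its double bonds at C9-C4 and C6-C5. The thiocarbonyl compound `CC[C:3](C)=[S:8]` has its carbon-sulfur double bond at C3-S8. One molecule stands on the right: `CC[C@:3]1(C)[CH2:9][C:4](C)=[C:6](C)[CH2:5][S:8]1`, a ring of six atoms, five of them carbon and one of them sulfur. Two bonds form. C9-C3 forms between a methylene end of the diene and the thiocarbonyl carbon, and C5-S8 forms between the other methylene end and the sulfur atom. No pair of atoms comes apart. C9-C4 drops to a single bond, C6-C5 drops to a single bond, and C3-S8 drops to a single bond, while C4-C6 rises to a double bond. On the right, C3 bears four different groups and is drawn with one configuration.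

Energies, geometries and harmonic frequencies alike come from B3LYP-D3(BJ)/def2-SVP, gas phase; for both reaction energies the reactant side's energy is taken off the product side's: a difference between the separate, relaxed molecules of the two sides; the class is one in which two molecules become one; 298.15 K, every species an ideal gas at 1 atm; the entropy term means minus the temperature times the entropy of the product side less that of the reactant side, so lost entropy shows as a plus. This step's reaction energy is -36.5 kcal/mol in electronic energy and -18.7 kcal/mol in free energy: a correction of +17.8 kcal/mol. Two molecules end as one, so free motion has turned into vibration: the entropy term alone comes to +15.0 kcal/mol; beside the entropy term stands +2.8 kcal/mol of zero-point energy and thermal enthalpy. Across all classes, over 30,148 computed steps in which two molecules become one (none larger than 28 non-hydrogen atoms), the correction has a median of +18.1 kcal/mol, and four in five lie between +16.0 kcal/mol and +19.8 kcal/mol; a step of an unknown class can go by the rule by the count of molecules: add 18.1 kcal/mol to its electronic reaction energy, with a margin of 2.1 kcal/mol. That count is mostly of cycloadditions, though, and a whole class of any kind can lie outside its margin, often at about 15 kcal/mol. For the 160 steps counted in this class alone the correction has a median of +17.9 kcal/mol and spans +16.9 kcal/mol to +18.9 kcal/mol in four cases of five; this step lies inside that range. To estimate the reaction energy in free energy of a further step of this class, add 17.9 kcal/mol to its electronic reaction energy and allow a margin of 1.0 kcal/mol, that range's farthest reach from its median, which covers at least four in five of the counted steps; neither margin says how accurate a reaction energy is at this level: each measures the spread of the correction. The rule by the count of molecules, worked on this step, gives -18.4 kcal/mol where the calculation has -18.7 kcal/mol: 0.3 kcal/mol apart, inside that rule's margin of 2.1 kcal/mol. Worked with the class's median, -36.5 kcal/mol plus 17.9 kcal/mol comes to -18.6 kcal/mol, which lies 0.1 kcal/mol from the computed -18.7 kcal/mol, inside the class's margin of 1.0 kcal/mol; on this step the class's rule is the closer of the two.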